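`C/[CH:2]=[N+:6](/C)[O-:8].[CH:5]#[CH:4]>>C[C@@H:2]1[N:6](C)[O:8][CH:4]=[CH:5]1`

`C=C/[CH:2]=[N+:6](/C)[O-:8].[CH:5]#[CH:4]>>C=C[C@@H:2]1[N:6](C)[O:8][CH:4]=[CH:5]1`

The pair shown is made of two reactions of a single class: from left to right as drawn, a 1,3-dipolar cycloaddition of a nitrone to an alkyne each time.

The methyl member and the vinyl member share one alkyne, made up of C4 and C5, and one set of reacting nitrone atoms, C2, N6 and O8. On the left-hand side of each reaction stand two separate molecules, the nitrone and the alkyne. On the right-hand side stands one molecule, built on a five-membered ring of C2, N6, O8, C4 and C5. Two bonds are new there: C2-C5 and O8-C4. C2-N6 drops to a single bond. C5-C4, a triple bond on the left-hand side, is a double bond on the right-hand side. The formal charges on N6 and O8 are gone. The one changed group stands on C2, itself an atom whose bonds change: a methyl group in the methyl member, a vinyl group in the vinyl member. It stands there on both sides, on the nitrone carbon on the left-hand side and on a ring carbon on the right-hand side.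

Which member has the lower, that is the more negative, reaction energy is said only for differences above 1.0 kcal/mol; the structures of reactants and products were optimised once, at B3LYP-D3(BJ)/def2-SVP, and both levels use them; the four reaction energies are electronic energies, computed for the gas phase; right-hand side less left-hand side, taken between the separate, relaxed molecules of the two sides: that is either member's reaction energy.

The methyl member has a reaction energy of -49.4 kcal/mol at B3LYP-D3(BJ)/def2-SVP, the vinyl member one of -43.7 kcal/mol; the methyl member's reaction energy is the lower of the two, by 5.7 kcal/mol.

The methyl member's reaction energy at ωB97M-V/def2-TZVP amounts to -49.1 kcal/mol, the vinyl member's to -45.8 kcal/mol; the methyl member's reaction energy is the lower of the two, by 3.3 kcal/mol.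

Subtracting the methyl member's reaction energy from the vinyl member's gives the energy of a formal exchange: the vinyl member's reaction forwards, the methyl member's backwards.

The methyl member's reaction energy shifts by +0.3 kcal/mol between B3LYP-D3(BJ)/def2-SVP and ωB97M-V/def2-TZVP; the vinyl member's shifts by -2.1 kcal/mol; that takes the difference from +5.7 kcal/mol to +3.3 kcal/mol: a change of 2.4 kcal/mol.

The count for this class covers 293 pairs built from 297 reactions: the median shift of a reaction energy is 0.9 kcal/mol in size, the median change of a difference 0.7 kcal/mol; eight in ten differences change by 1.9 kcal/mol or less; a lower member can be named at B3LYP-D3(BJ)/def2-SVP in 188 pairs: at ωB97M-V/def2-TZVP the same member is lower in 174, the other in none, and the call is too close in 14; this pair is part of that count.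

In the case of one more pair from this class, no correction is applied: the difference at B3LYP-D3(BJ)/def2-SVP is taken over at ωB97M-V/def2-TZVP, and eight times out of ten that misses by 1.9 kcal/mol or less; the ranking is kept in 174 of 188 ranked pairs; the 0.7 kcal/mol of a difference compares with 0.9 kcal/mol for a reaction energy on its own: larger, though not double; whether either level is right in itself, these counts do not say.

This pair's own difference changes by 2.4 kcal/mol between the two settings, outside the rule's 1.9 kcal/mol; and the methyl member keeps the lower reaction energy from B3LYP-D3(BJ)/def2-SVP to ωB97M-V/def2-TZVP.

How often such an estimate holds was counted on some computed cases of the class; for further cases it may hold less often.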